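Which groups sit on and next to the reacting atoms can be read from the drawing of the step: `COC(=O)[C:6]1=[C:7](C(F)(F)F)[C@@H:8]2[C:1](F)=[CH:11][C@H:2]1[C:3](=O)[O:4]2>>O=[C:3]=[O:4].COC(=O)[c:6]1[cH:2][cH:11][c:1](F)[cH:8][c:7]1C(F)(F)F`.

As drawn, from left to right, this step is a retro-Diels-Alder loss of carbon dioxide from the bicyclic adduct of a 2-pyrone and an alkyne.

What is the reactant? It is a bicycle with C2 and C8 as its bridgeheads, each bearing one hydrogen. Three bridges of two atoms join them: C6 and C7, double-bonded to each other; C11 and C1, also double-bonded to each other; and the cyclic ester link of C3 and O4, in which C3 carries a carbonyl oxygen.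

What stands next to the bridgeheads? C6, bonded to C2, carries the methyl ester group, and C7, bonded to C8, carries the trifluoromethyl group. C1, also bonded to C8, carries fluorine, and C11, also bonded to C2, carries hydrogen.

Which bonds break? Two bonds break: C2-C3 and C8-O4. The bridge of C3 and O4 departs as carbon dioxide, `O=[C:3]=[O:4]`, and O4-C3 rises to a double bond.

What do the six remaining ring carbons make? C2, C6, C7, C8, C1 and C11 are the members of the benzene ring of the methyl benzoate `COC(=O)[c:6]1[cH:2][cH:11][c:1](F)[cH:8][c:7]1C(F)(F)F`, with the trifluoromethyl group ortho and the fluorine para to the ester group. C2-C6, C2-C11, C1-C8 and C8-C7, drawn single in the reactant, gain double-bond character. C6-C7 and C11-C1, drawn double in the reactant, are bonds of the benzene ring in the product.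

No structure was relaxed in a solvent model: each such model acts on the gas-phase geometries as they are; a barrier is counted from the reactant at its lowest located minimum; the level is B3LYP-D3(BJ)/def2-SVP throughout, and the kind of energy is electronic.

This step's barrier is 16.7 kcal/mol in the gas phase and 15.8 kcal/mol in a conductor-like polarizable continuum model of acetonitrile: the change of medium shifts the barrier by -0.9 kcal/mol.

Taking the 367 counted steps of the class together, a median shift of -1.0 kcal/mol is found, and a span of -1.8 kcal/mol to -0.2 kcal/mol for eight of ten; this step belongs to those counted and lies within that span.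

When a further step of the class is taken up, its barrier in the gas phase less 1.0 kcal/mol stands for the one in the conductor-like model of acetonitrile, the margin being 0.8 kcal/mol, the farthest that the span runs from its median; what the margin covers is the shift's spread among the counted steps, not a model's error; the margin of this class is larger than half of its median shift (0.8 kcal/mol against 1.0 kcal/mol): in eight of ten counted steps the barrier shifts the same way, by -1.8 kcal/mol at one end and -0.2 kcal/mol at the other.

For the step at hand, 16.7 kcal/mol less 1.0 kcal/mol gives 15.7 kcal/mol, and the calculation in the conductor-like model of acetonitrile has 15.8 kcal/mol, so that 0.1 kcal/mol lies between the two, inside the margin; without the 1.0 kcal/mol of the rule the gap is 0.9 kcal/mol.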